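Look first at what sits on the reacting atoms. In `CC[S@:1](=O)c1c(F)c(F)c(F)c(F)c1F`, S1 carries an ethyl group, a benzene ring with five fluorine atoms, and one oxygen. In `C[C:9](=[O:5])[O:8][OH:2]`, O2 carries H2 and is bonded to O8, and O8 is bonded to C9, which bears a methyl group and the doubly bonded O5. Now write out the whole step: `CC[S@:1](=O)c1c(F)c(F)c(F)c(F)c1F.C[C:9](=[O:5])[O:8][OH:2]>>CC[S@:1](=O)(c1c(F)c(F)c(F)c(F)c1F)=[O:2].C[C:9]([OH:5])=[O:8]`

As drawn, from left to right, this step is an oxidation of a sulfoxide to a sulfone by a peracid.

What has to happen? Read the two sides against each other and you find that two bonds form and two break. S1-O2 forms, so the sulfur ends up with a second oxygen. O2-O8 breaks and O2-H2 breaks, while H2-O5 forms, so the hydrogen ends up on O5. In the drawn product, C9-O5 drops to a single bond and O8-C9 rises to a double bond.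

The saddle point of this step and the minima on both sides were optimised at B3LYP-D3(BJ)/def2-SVP in gas phase. Every other level you meet here is a single point on those geometries. So what is open? How high is the barrier at the geometry's own level, what do the other levels give for this saddle point, and how large is each shift?

The level is B3LYP-D3(BJ)/def2-SVP in the gas phase and the energies are given in electronic energy, unless something else is named; a barrier is counted from the separated molecules. Start with the geometry's own level, where the calculation gives a barrier of 10.8 kcal/mol in electronic energy above the separated molecules at B3LYP-D3(BJ)/def2-SVP in the gas phase. Now turn to the next level, and on those geometries you get a barrier of 15.0 kcal/mol in electronic energy above the separated molecules at B3LYP/6-31G(d)//B3LYP-D3(BJ)/def2-SVP in the gas phase. Keep that basis set and take the next level, which brings a barrier of 10.1 kcal/mol in electronic energy above the separated molecules at B3LYP-D3(BJ)/6-31G(d)//B3LYP-D3(BJ)/def2-SVP in the gas phase. What remains? A different functional on the first basis set, and there you find a barrier of 22.1 kcal/mol in electronic energy above the separated molecules at ωB97X-D/def2-SVP//B3LYP-D3(BJ)/def2-SVP in the gas phase.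

And the two ends of the step? For the geometry's own level, the relaxed molecules come out with a -50.3 kcal/mol reaction energy in electronic energy between the separate, relaxed molecules of the two sides at B3LYP-D3(BJ)/def2-SVP in the gas phase. The next level has a -51.4 kcal/mol reaction energy in electronic energy between the separate, relaxed molecules of the two sides at B3LYP/6-31G(d)//B3LYP-D3(BJ)/def2-SVP in the gas phase. After it stands a -52.6 kcal/mol reaction energy in electronic energy between the separate, relaxed molecules of the two sides at B3LYP-D3(BJ)/6-31G(d)//B3LYP-D3(BJ)/def2-SVP in the gas phase. The final level comes to a -54.0 kcal/mol reaction energy in electronic energy between the separate, relaxed molecules of the two sides at ωB97X-D/def2-SVP//B3LYP-D3(BJ)/def2-SVP in the gas phase.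

Now set each barrier against the geometry's own level, in the same order. In electronic energy in the gas phase, the change from B3LYP-D3(BJ)/def2-SVP to B3LYP/6-31G(d)//B3LYP-D3(BJ)/def2-SVP raises the barrier, counted from the separated molecules, by 4.2 kcal/mol. Next, in electronic energy in the gas phase, the change from B3LYP-D3(BJ)/def2-SVP to B3LYP-D3(BJ)/6-31G(d)//B3LYP-D3(BJ)/def2-SVP moves the barrier, counted from the separated molecules, by 0.7 kcal/mol, which counts as about the same. And for the final level, in electronic energy in the gas phase, the change from B3LYP-D3(BJ)/def2-SVP to ωB97X-D/def2-SVP//B3LYP-D3(BJ)/def2-SVP raises the barrier, counted from the separated molecules, by 11.3 kcal/mol. Outside that comparison, for steps of this kind the more reliable ωB97M-V/def2-TZVP puts the reaction energy about 14 kcal/mol lower than ωB97X-D/def2-SVP does, which would make it about -68 kcal/mol for this step. ωB97M-V/def2-TZVP also gives this step a barrier of 23.2 kcal/mol, though it may overshoot there.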